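A: The step is `O[C@@:8]12CC[C@@H:2]1[CH2:4]2>>O[C:8]1=[CH:4][CH2:2]CC1`. On seeing it the forecaster thought that the bond shared by the two rings should be the weak point of the skeleton.

B: Which rings are those, and what sits where?

A: C8, C2 and C4 make a three-membered ring. C8, C2 and the two methylene carbons make a four-membered ring, and C8-C2 is the edge they share. The hydroxyl group stands on C8, and C4 is the one-carbon bridge that carries H4.

B: What has to change on the way to the other side of the arrow?

A: C8-C2 breaks, C4-H4 breaks and C2-H4 forms, while C8-C4 rises to a double bond. The new structure keeps C8, C4, C2 and the two methylene carbons in one five-membered ring, and the hydroxyl group stays on C8.

B: Which of those motions was meant to carry the step?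

A: The forecaster reasoned that stretching C8-C2 should be the easier motion. It reasoned that the stretched bond would generate the sites that make the hydrogen shift possible. The forecaster assumed that the oxygen on C8 would stabilise radical or cationic character at that carbon.

B: And the height of the climb?

A: The forecaster argued that opening both rings should pull the barrier down. It judged that an uncatalysed hydrogen migration across a breaking carbon framework should stay a demanding process.

B: What geometry should come of that?

A: The forecaster expected C8-C2 to be largely broken at the saddle point. It expected the hydrogen to be less far along at that moment, with C4-H4 only stretched. The forecaster concluded that the transition state should be late because the skeleton would already have rearranged.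

B: Then to the calculation. On what footing do its energies stand?

A: Barriers are counted from the minimum at the reactant end of the path; unless something else is named they are given in electronic energy, in the gas phase, at ωB97M-V/def2-TZVP//B3LYP-D3(BJ)/def2-SVP.

B: How high is the climb?

A: For this step the calculation gives a 61.8 kcal/mol barrier in electronic energy above the minimum at the reactant end of the path at ωB97M-V/def2-TZVP//B3LYP-D3(BJ)/def2-SVP in the gas phase. The blind forecast of 40.0 kcal/mol for the barrier in electronic energy above the minimum at the reactant end of the path at ωB97M-V/def2-TZVP//B3LYP-D3(BJ)/def2-SVP in the gas phase was 21.8 kcal/mol too low.

B: And the energy of the whole step?

A: The path as a whole comes out with a -31.3 kcal/mol reaction energy in electronic energy between the minima at the two ends of the path at ωB97M-V/def2-TZVP//B3LYP-D3(BJ)/def2-SVP in the gas phase.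

B: Now the hydrogen leaving C4.

A: The optimised structures have a C4-H4 distance of 1.09 Å at the reactant end of the path and a C4-H4 distance of 1.41 Å at the transition state. The forecast of 1.35 Å for C4-H4 was 0.06 Å too short, which counts as a hit.

B: The edge shared by the rings?

A: That one runs from a C8-C2 distance of 1.52 Å at the reactant end of the path to a C8-C2 distance of 1.56 Å at the transition state. The forecast of 2.20 Å for C8-C2 was 0.64 Å too long.

B: What about the receiving carbon?

A: The computed path has a C2-H4 distance of 1.23 Å and a C2-H4 distance of 1.11 Å at the product end of the path. C4-H4 at the transition state, 1.41 Å, is longer than C2-H4, 1.23 Å.

B: What do the charges do around the moving hydrogen?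

A: Charges are IAO charges and bond orders are Wiberg bond orders in the IAO basis, at B3LYP-D3(BJ)/def2-SVP. The moving atom shows a charge of 0.14 e on H4 at the reactant end of the path and a charge of 0.22 e on H4 at the transition state. The carbon it leaves shows a charge of -0.30 e on C4 at the reactant end of the path and a charge of -0.41 e on C4 at the transition state.

B: And the bond orders at the saddle point?

A: The two bonds to H4 appear as C2-H4 with a bond order of 0.55 and C4-H4 with a bond order of 0.36. The carbon skeleton offers C8-C2 with a bond order of 0.83 and C8-C4 with a bond order of 1.11. The bond order of C4-H4 at the transition state, 0.36, is smaller than that of C8-C2, 0.83.

B: How far has each bond come, then?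

A: C2-H4 has covered 59% of the way to its product bond order at the transition state, and C4-H4 has covered 63% of the way to its product bond order. C8-C2 has covered 10% of the way to its product bond order. The blind forecast that the hydrogen would be less far along than the breaking of C8-C2 does not hold. Along the path C8-C2 lags behind C4-H4, and along the path the bonds change in one stage.

B: Where does that put the saddle point along the path?

A: On average the three forming and breaking bonds stand at 44% of their change in bond order at the transition state. The blind forecast that the transition state would be late does not hold: the saddle point is central.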